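`C1C[N+:6]([O-:4])=[CH:3]C1.CCC[C:8]#[N:1]`

The bonds C3-N1 and O4-C8 have to be made in the reaction `C1C[N+:6]([O-:4])=[CH:3]C1.CCC[C:8]#[N:1]>>CCC[C:8]1=[N:1][C@@H:3]2CCC[N:6]2[O:4]1`. The step drawn here, read from left to right, is a 1,3-dipolar cycloaddition of a nitrone to a cyano group. The left side has two molecules. The nitrone `[O-:4][N+:6]1=[CH:3]CCC1` is a five-membered ring in which C3, bearing one hydrogen, is doubly bonded to N6. N6 carries a formal positive charge, and O4, attached to it, carries a formal negative charge. Butanenitrile, `CCC[C:8]#[N:1]`, has a propyl chain on C8 and a triple bond from C8 to the terminal nitrogen N1. The right side has one molecule, the bicyclic `CCC[C:8]1=[N:1][C@@H:3]2CCC[N:6]2[O:4]1`. In it, C3-N1 is a new bond from the nitrone carbon to the nitrile nitrogen, and O4-C8 is a new bond from the nitrone oxygen to the nitrile carbon. What is gone is multiple bonding: C3-N6 drops to a single bond, and N1-C8 drops to a double bond. The formal charges on N6 and O4 are gone as well. The new ring has five members, C8, N1, C3, N6 and O4, and it shares C3-N6 with the ring of the nitrone. C3 is now a stereocentre, drawn with one configuration. Throughout this class two molecules become one; the two reaction energies told here are taken between the separate, relaxed molecules of the two sides, as the product side's energy less the reactant side's; the geometries, the harmonic frequencies and the energies all come from one level, B3LYP-D3(BJ)/def2-SVP in the gas phase; each species counts as an ideal gas at 1 atm, 298.15 K; what is called the entropy term is minus the temperature times the change of entropy: plus where entropy is lost, minus where it is gained. The electronic reaction energy of this step, -26.6 kcal/mol, becomes -9.8 kcal/mol in free energy: the correction amounts to +16.8 kcal/mol. +14.1 kcal/mol is the entropy term by itself: two freely moving molecules have become one, which trades translation and rotation for vibration; zero-point energy and thermal enthalpy account for the other +2.7 kcal/mol of the correction. Over all 30,148 computed steps in which two molecules become one, whatever their class, none larger than 28 non-hydrogen atoms, the corrections have +18.1 kcal/mol as their median, and four in five of them lie from +16.0 kcal/mol to +19.8 kcal/mol; for a step whose class is not counted, that gives the rule by the count of molecules: electronic reaction energy plus 18.1 kcal/mol, margin 2.1 kcal/mol. That margin comes from the classes counted, most of them cycloadditions, and does not hold for every class: many steps that join two molecules add only about 15 kcal/mol. In this class by itself 69 steps are counted: a median correction of +16.5 kcal/mol, with four in five from +15.8 kcal/mol to +17.2 kcal/mol; this step lies inside that range. The class's own rule puts the reaction energy in free energy of a further step of the class at its electronic reaction energy plus 16.5 kcal/mol, margin 0.7 kcal/mol (how far that range reaches from its median: at least four in five of the counted steps stay within that margin); it is the correction's spread that the margin measures: how accurate the reaction energy is at this level is another matter. Worked on this step, the rule by the count of molecules gives -8.5 kcal/mol; the calculation has -9.8 kcal/mol; the two lie 1.3 kcal/mol apart, inside the count's margin of 2.1 kcal/mol. By the class's median, -26.6 kcal/mol plus 16.5 kcal/mol, the estimate for this step is -10.1 kcal/mol: a gap of 0.3 kcal/mol to the computed -9.8 kcal/mol, inside the class's margin of 0.7 kcal/mol; here the class's rule comes nearer.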